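Both reactions start from the same alcohol, `[OH:3][CH2:5]C(F)F`, in which C5 bears a difluoromethyl group and O3 bears H3. The imine partner is `C/[N:9]=[CH:6]/C1CC1` in the cyclopropyl member and `C/[N:9]=[CH:6]/c1cccc(C#N)c1` in the 3-cyanophenyl member. Each imine has a methyl group on N9 and the varied group on C6. The cyclopropyl group is a three-membered ring. The 3-cyanophenyl group is a benzene ring with its cyano group meta to the point of attachment. The one change in the structures sits directly on a reacting atom.

The cyclopropyl case, as drawn, is `FC(F)[CH2:5][OH:3].C/[N:9]=[CH:6]/C1CC1>>FC(F)[CH:5]=[O:3].C[NH:9][CH2:6]C1CC1`. H5 passes from C5 to C6, and H3 passes from O3 to N9. H5-C6 and H3-N9 form, while H5-C5 and O3-H3 break. C5-O3 rises to a double bond, and C6-N9 drops to a single bond. The alcohol becomes the aldehyde `O=CC(F)F`, and the imine becomes the amine `CNCC1CC1`, or `CNCc1cccc(C#N)c1` in the 3-cyanophenyl member.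

From the structures alone, the forecaster reasoned that the alcohol part would cancel between the two cases. The forecaster pictured hydride character arriving at C6 with negative charge building toward N9. A 3-cyanophenyl ring should accept charge, and its cyano group should make C6 more electrophilic. A cyclopropyl group should leave C6 no more electrophilic. The forecaster expected ring conjugation to be partly lost as C6 pyramidalizes, and it thought this would eat into the gain. The forecaster concluded that the 3-cyanophenyl imine would be the easier hydride acceptor, and that a gap would separate the two barriers.

What follows is electronic energy at ωB97M-V/def2-TZVP on geometries from B3LYP-D3(BJ)/def2-SVP in the gas phase, with each barrier counted from the separated molecules, wherever nothing else is named. The blind forecast that the 3-cyanophenyl member would have the lower barrier does not hold: the barrier in electronic energy above the separated molecules at ωB97M-V/def2-TZVP//B3LYP-D3(BJ)/def2-SVP in the gas phase for the cyclopropyl member, 28.1 kcal/mol, is lower than that for the 3-cyanophenyl member, 30.4 kcal/mol. On the size of the separation, the blind forecast of 3.0 kcal/mol for the gap by which the 3-cyanophenyl member would lie below the other, both barriers taken in electronic energy above the separated molecules at ωB97M-V/def2-TZVP//B3LYP-D3(BJ)/def2-SVP in the gas phase, came out 5.3 kcal/mol too large. In the calculation, the barrier in electronic energy above the separated molecules at ωB97M-V/def2-TZVP//B3LYP-D3(BJ)/def2-SVP in the gas phase of the cyclopropyl member lies 2.3 kcal/mol below that of the 3-cyanophenyl member.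

The transition states come next, and in what concerns them, by bond order is meant the Wiberg bond order in the IAO basis, by charge the IAO charge, at B3LYP-D3(BJ)/def2-SVP. The bond to ask about now is H5-C6, which ends on the atom that bears the varied group. Its partner at H5 is H5-C5. At the transition state of the cyclopropyl member, H5-C5 and H5-C6 are about equally far along, and at the transition state of the 3-cyanophenyl member, H5-C5 and H5-C6 are about equally far along. The new bond at N9 is the one to set beside it. H3-N9 is further along than H5-C6 at the transition state of the cyclopropyl member, and H3-N9 is further along than H5-C6 at the transition state of the 3-cyanophenyl member. The two bonds at H3 stand as follows: at the transition state of the cyclopropyl member, O3-H3 and H3-N9 are about equally far along, and O3-H3 and H3-N9 are about equally far along at the transition state of the 3-cyanophenyl member. Across the two migrating hydrogens, at the transition state of the cyclopropyl member, O3-H3 is further along than H5-C5, and O3-H3 is further along than H5-C5 at the transition state of the 3-cyanophenyl member.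

On the place of the saddle point along the path, the transition state is central in both members. Across the reacting atoms, the two members are about the same in the mean share of their change in bond order that the four forming and breaking bonds have made, the charge on H5, the charge on C5, the charge on O3, the charge on H3, the charge on C6, the charge on N9 and the synchronicity, all at the transition state. The step ends at the aldehyde and the amine, where the reaction energy in electronic energy between the separate, relaxed molecules of the two sides at ωB97M-V/def2-TZVP//B3LYP-D3(BJ)/def2-SVP in the gas phase for the cyclopropyl member, 6.9 kcal/mol, is higher than that for the 3-cyanophenyl member, 5.8 kcal/mol. The pair can also be read at the level of the geometries: the barrier in electronic energy above the separated molecules at B3LYP-D3(BJ)/def2-SVP in the gas phase for the 3-cyanophenyl member, 19.2 kcal/mol, is higher than that for the cyclopropyl member, 16.7 kcal/mol.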